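`C[C:7]1=[C:5](F)[CH2:4][N:8]=[N:1][CH2:6]1>>C[C:7]([C:5](F)=[CH2:4])=[CH2:6].[N:8]#[N:1]`

`C[C:7]1=[C:5](c2ccc(C#N)cc2)[CH2:4][N:8]=[N:1][CH2:6]1>>C[C:7]([C:5](c1ccc(C#N)cc1)=[CH2:4])=[CH2:6].[N:8]#[N:1]`

Taken from left to right as drawn, the one reaction is a retro-Diels-Alder loss of dinitrogen from a 3,6-dihydropyridazine to a diene and so is the other.

The single change between the two structures is the group on C5: a fluorine atom in the fluoro member, a 4-cyanophenyl group in the 4-cyanophenyl member. The left-hand side of each reaction holds one molecule, a six-membered ring in which C4 links C5 to N8 and C6 links C7 to N1. The right-hand side holds two molecules: an open-chain diene built on C4, C5, C7 and C6, and dinitrogen, made of N1 and N8. For both members, C4-N8 and C6-N1 break, and the ring is gone. The right-hand side has no bond between atoms that stand unbonded on the left-hand side. C4-C5 and C7-C6 each rise to a double bond, C5-C7 drops to a single bond, and N1-N8 rises to a triple bond. On the left-hand side the group sits on a ring carbon that is an atom of C4-C5 and C5-C7, and that carbon is next to C4, the atom that loses N8. On the right-hand side the group sits on C5 again, an inner carbon of the diene, bonded to the methylene end C4 and to C7. In the 4-cyanophenyl member the cyano group stands para to C5 on the phenyl ring, further off on both sides.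

Structures are not part of the comparison: reactants and products are those optimised at B3LYP-D3(BJ)/def2-SVP for both levels; right-hand side less left-hand side, taken between the separate, relaxed molecules of the two sides: that is either member's reaction energy; reaction energies are ranked with their signs, the more negative being the lower, and not ranked at 1.0 kcal/mol or less apart; the reaction energies compared are electronic ones, for the gas phase.

At M06-2X/def2-TZVP, -39.9 kcal/mol is computed as the reaction energy of the fluoro member, -35.9 kcal/mol as that of the 4-cyanophenyl member: a difference of 4.0 kcal/mol, and the fluoro member lies lower.

The reaction energies at ωB97M-V/def2-TZVP are -38.9 kcal/mol (the fluoro member) and -34.9 kcal/mol (the 4-cyanophenyl member); the two differ by 4.0 kcal/mol, with the fluoro member the lower.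

Run the 4-cyanophenyl member's reaction forwards and the fluoro member's backwards, on paper: the energy of that exchange is the 4-cyanophenyl member's reaction energy less the fluoro member's.

From M06-2X/def2-TZVP to ωB97M-V/def2-TZVP, +1.0 kcal/mol is the shift of the fluoro member's reaction energy and +1.0 kcal/mol that of the 4-cyanophenyl member's: the difference stays at +4.0 kcal/mol, the same to the tenth.

For this class the count runs over 315 pairs, which draw on 253 reactions: this change of level shifts a reaction energy by 1.2 kcal/mol and the difference within a pair by 0.3 kcal/mol, median sizes; in eight pairs out of ten the difference changes by at most 0.6 kcal/mol; a lower member can be named at M06-2X/def2-TZVP in 227 pairs: at ωB97M-V/def2-TZVP the same member is lower in 211, the other in none, and the call is too close in 16; that count includes this pair.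

Given a further pair from this class, the difference at M06-2X/def2-TZVP is kept as the estimate at ωB97M-V/def2-TZVP, with 0.6 kcal/mol either way covering eight cases out of ten; in 211 of the 227 ranked pairs the lower member stays the same; single reaction energies are shifted at least twice as much, 1.2 kcal/mol against 0.3 kcal/mol in the median; what is measured is the change of level, not the error of either level.

The rule holds exactly here: the difference is the same to the tenth at both settings; and the fluoro member keeps the lower reaction energy from M06-2X/def2-TZVP to ωB97M-V/def2-TZVP.

How often such an estimate holds was counted on some computed cases of the class; for further cases it may hold less often.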